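Student: What stands on each side of this step, and which bonds are new?

Tutor: Here is the step as drawn: `c1ccc([N+:1](=[CH2:8])[O-:4])cc1.C1[CH:2]=[CH:5]1>>c1ccc([N:1]2[CH2:8][C@H:2]3C[C@H:5]3[O:4]2)cc1`. The step drawn here, read from left to right, is a 1,3-dipolar cycloaddition of a nitrone to an alkene.

Start with what sits on the reacting atoms. On the left, N1 carries a phenyl group and is joined to O4 by a single bond and to C8 by a double bond. C8 is a methylene end with two hydrogens and nothing else. N1 bears a formal positive charge and O4 a formal negative one. The partner is cyclopropene, a three-membered ring in which C2 and C5 share the double bond; each of them has one hydrogen, and both are bonded to the ring's methylene carbon.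

On the right stands one molecule. Two bonds form: C8-C2 joins the methylene end of the nitrone to one alkene carbon, and O4-C5 joins the oxygen to the other. C8-N1 drops to a single bond, and C2-C5 drops to a single bond. The new ring has five atoms, N1, C8, C2, C5 and O4, and it shares C2-C5 with the three-membered ring. N1 now has three single bonds, to the phenyl group, C8 and O4, and the formal charges are gone.

One set of geometries, optimised at B3LYP-D3(BJ)/def2-SVP, serves both levels; electronic energies in the gas phase are used throughout; a reaction energy is the difference between the separate, relaxed molecules of the two sides. The reaction energy of this step is -61.4 kcal/mol at B3LYP-D3(BJ)/def2-SVP, -63.1 kcal/mol at ωB97M-V/def2-TZVP; the shift is -1.7 kcal/mol. Within the class, over 482 counted steps, shifts run from -6.0 kcal/mol to -2.4 kcal/mol in eight cases of ten, with a median of -3.8 kcal/mol; this step is among those counted and lies over that span. With a further step of this class in hand, take 3.8 kcal/mol off its reaction energy at B3LYP-D3(BJ)/def2-SVP to estimate the one at ωB97M-V/def2-TZVP; the margin is 2.2 kcal/mol, that span's farthest reach from its median; the margin is on the shift between the two levels alone, not on how accurate either level is. Applied to this step, the rule turns -61.4 kcal/mol into -65.2 kcal/mol (less 3.8 kcal/mol), against -63.1 kcal/mol at ωB97M-V/def2-TZVP, a gap of 2.1 kcal/mol, inside the margin; a step beyond the span's end nearer the median can still lie inside the margin, which is the span's longer side.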